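Let us begin with what the board shows. The aldehyde `N#Cc1cccc([CH:4]=[O:5])c1` has an aryl ring on its carbonyl carbon C4, and that ring bears a cyano group. The diene `[CH2:2]=[CH:7][CH:9]=[CH2:1]` has a methylene end at C1 and another at C2. The second diene, `[CH2:2]=[CH:7]/[CH:9]=[CH:1]/C(F)(F)F`, carries a trifluoromethyl group on C1 where the plain diene has a hydrogen, and the aldehyde stays the same. We write the hydrogen member out in full: `[CH2:2]=[CH:7][CH:9]=[CH2:1].N#Cc1cccc([CH:4]=[O:5])c1>>N#Cc1cccc([C@@H:4]2[CH2:2][CH:7]=[CH:9][CH2:1][O:5]2)c1`. C2-C4 forms and C1-O5 forms, C7-C9 rises to a double bond, C1-C9, C2-C7 and C4-O5 drop to single bonds, and a six-membered ring closes. So the changed group sits directly on an atom that takes a new bond, the one that meets O5.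

What would one expect from these drawings alone? The forecaster reasoned that the aldehyde would be the electron acceptor and the diene the donor. It reasoned that the trifluoromethyl group would pull electron density out of the diene and weaken that match. It thought that a group on C1 would get in the way of the approach to the oxygen. Both effects should point the same way. The forecaster expected the hydrogen member to have the lower barrier by a definite gap.

Now the energies. What follows is electronic energy at ωB97M-V/def2-TZVP on geometries from B3LYP-D3(BJ)/def2-SVP in the gas phase, with each barrier counted from the separated molecules, wherever nothing else is named. On the order of the two members, the blind forecast that the hydrogen member would have the lower barrier holds: the barrier in electronic energy above the separated molecules at ωB97M-V/def2-TZVP//B3LYP-D3(BJ)/def2-SVP in the gas phase for the hydrogen member, 25.9 kcal/mol, is lower than that for the trifluoromethyl member, 27.8 kcal/mol. Set side by side, the barrier in electronic energy above the separated molecules at ωB97M-V/def2-TZVP//B3LYP-D3(BJ)/def2-SVP in the gas phase of the trifluoromethyl member lies 1.9 kcal/mol above that of the hydrogen member. The size of that gap comes next: the blind forecast of 3.0 kcal/mol for the gap by which the hydrogen member would lie below the other, both barriers taken in electronic energy above the separated molecules at ωB97M-V/def2-TZVP//B3LYP-D3(BJ)/def2-SVP in the gas phase, came out 1.1 kcal/mol too large, which counts as a hit.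

Let us turn to the saddle points. In each member the reacting atoms form a ring of six atoms, exo in shape. The charges are IAO charges and the bond orders are of Wiberg's kind, in the IAO basis, at B3LYP-D3(BJ)/def2-SVP. The changed group stands on C1, and the bond to ask about is C1-O5, with C2-C4 at the other end of the ring. How far has each come? C2-C4 and C1-O5 are about equally far along at the transition state of the hydrogen member, and at the transition state of the trifluoromethyl member, C2-C4 and C1-O5 are about equally far along. Along the path, the transition state is central in both members. Across the pair, the two members are about the same in the share of its change in bond order that C2-C4 has made, the share of its change in bond order that C1-O5 has made, the charge on C2, the charge on C4 and the charge on O5, all at the transition state.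

That leaves the atom that carries the change, C1 itself: the charge on C1 at the transition state of the hydrogen member, -0.11 e, is more negative than that at the transition state of the trifluoromethyl member, -0.03 e.

And where does the step end? The reaction energy in electronic energy between the separate, relaxed molecules of the two sides at ωB97M-V/def2-TZVP//B3LYP-D3(BJ)/def2-SVP in the gas phase for the hydrogen member, -25.6 kcal/mol, and that for the trifluoromethyl member, -25.7 kcal/mol, are about the same.

We go back to the barriers once again: the barrier in electronic energy above the separated molecules at B3LYP-D3(BJ)/def2-SVP in the gas phase for the trifluoromethyl member, 21.8 kcal/mol, is higher than that for the hydrogen member, 20.7 kcal/mol.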